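`COC(=O)[C:1](S(C)(=O)=O)=[N+:2]=[N-:7].[CH:4]#[CH:8]`

Five atoms make up the ring in which the bonds change: C1, N2, N7, C8 and C4. Let us put the whole reaction on the board, labels and all: `COC(=O)[C:1](S(C)(=O)=O)=[N+:2]=[N-:7].[CH:4]#[CH:8]>>COC(=O)[C@:1]1(S(C)(=O)=O)[N:2]=[N:7][CH:8]=[CH:4]1`. As drawn, from left to right, this step is a 1,3-dipolar cycloaddition of a diazo compound to an alkyne.

We read the left side. C1 is the diazo carbon, and it carries the ester group and the methylsulfonyl group. N2 is the central nitrogen, with the formal plus charge, and N7 is the terminal nitrogen, with the formal minus charge. C4 and C8 are the two carbons of the alkyne, each with one hydrogen, joined by a triple bond.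

Now the right side. Going round the ring we meet C1, N2, N7, C8, C4 and then C1 again, and no formal charge remains. Two bonds form: C1-C4 and N7-C8. C1-N2 is drawn double on the left and single on the right, and C4-C8 is drawn triple on the left and double on the right. C1 now has four neighbours: the ester carbon, the sulfur, N2 and C4.

We want a height and a position from the path, and we fix our terms here. The level is B3LYP-D3(BJ)/def2-SVP in the gas phase, the energies are given in electronic energy and a barrier is counted from the complex of the two partners, unless something else is named. In the same way, bond orders are Wiberg bond orders in the IAO basis.

We begin our walk at the two atom pairs of the new bonds, C1 with C4 and N7 with C8: 3% of the way along the stretch of the path in which the bonds change, the electronic energy at B3LYP-D3(BJ)/def2-SVP in the gas phase lies 11.8 kcal/mol above the complex of the two partners; C1-C4 measures 2.54 Å (bond order 0.07), N7-C8 measures 2.56 Å (0.06).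

Where does the transition state lie on this stretch? 34% of the stretch of the path in which the bonds change lies before the transition state. How far have the two forming bonds come there? The two forming bonds have made 29% of their change in bond order at the transition state, on average: by that measure (under 40% early, over 60% late) it is early; where it lies on the way, in per cent of the stretch, is another measure. How high does the calculation place the transition state? The calculation gives a barrier of 20.8 kcal/mol above the complex of the two partners, in electronic energy at B3LYP-D3(BJ)/def2-SVP in the gas phase. Beside it we write a barrier of 25.3 kcal/mol above the complex of the two partners, in electronic energy at ωB97M-V/def2-TZVP//B3LYP-D3(BJ)/def2-SVP in the gas phase. The path runs in one stage.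

Then we return to the same two pairs, C1 with C4 and N7 with C8, in the closing part of the stretch: 97% of the way along the stretch of the path in which the bonds change, the electronic energy at B3LYP-D3(BJ)/def2-SVP in the gas phase lies 33.1 kcal/mol below the complex of the two partners; C1-C4 measures 1.54 Å (bond order 1.00), N7-C8 measures 1.54 Å (1.01). The point at 97% of that stretch is not the path's end: its energy stands 8.3 kcal/mol above the minimum at the product end of the path. For the step as a whole the calculation has a -41.4 kcal/mol reaction energy between the minima at the two ends of the path, in electronic energy at B3LYP-D3(BJ)/def2-SVP in the gas phase.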